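The forecaster thought of one thing on seeing the structures: which carbons should join. I write the step out and read it with that question in mind: `C(C[CH:2]=[CH2:3])C/[CH:9]=[CH:4]/[C:5](C1CC1)=[CH2:6]>>C1C[C@H:2]2[CH2:3][CH2:6][C:5](C3CC3)=[CH:4][C@H:9]2C1`. The step drawn here, read from left to right, is an intramolecular Diels-Alder reaction.

I read the labels one at a time. C9, C4, C5 and C6 form the diene. C5 carries a cyclopropyl group. C2 and C3 form the terminal alkene, and C3 is a methylene end, as is C6. A chain of three methylene carbons links C2 to C9. Two bonds form, C9-C2 and C6-C3. C4-C5 rises to a double bond. C9-C4, C5-C6 and C2-C3 each drop to a single bond. The product has a five-membered ring fused to a six-membered ring. I am sure of that count, and I move on.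

Now I follow the forecast. The forecaster reasoned that no withdrawing group stood on the diene or the alkene. It thought the cyclopropyl group would be a mild donor. It thought the tether would help the reaction, and that the diene would pay to rotate from its extended form into a bent one. The forecaster concluded that these terms should yield one estimate for the barrier.

The forecaster reasoned that C9-C2 would be the longer forming bond because both its carbons carried the tether. It expected C6-C3 between two terminal methylene carbons to be the shorter one. The forecaster reasoned that a strongly exothermic step would have an early saddle point.

I put the forecast down and open the calculation. To fix the terms, here the level is ωB97X-D/def2-TZVP//B3LYP-D3(BJ)/def2-SVP in the gas phase, energies are told in electronic energy and a barrier is measured from the reactant at its lowest located minimum, save where something else is named. I ask about the height of the climb. The calculation gives a 28.9 kcal/mol barrier above the reactant at its lowest located minimum, in electronic energy at ωB97X-D/def2-TZVP//B3LYP-D3(BJ)/def2-SVP in the gas phase. The blind forecast of 28.0 kcal/mol for the barrier in electronic energy above the reactant at its lowest located minimum at ωB97X-D/def2-TZVP//B3LYP-D3(BJ)/def2-SVP in the gas phase turned out 0.9 kcal/mol too low, which counts as a hit.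

For the whole step I note a reaction energy that comes to -38.1 kcal/mol between the reactant and the product, each at its lowest located minimum, in electronic energy at ωB97X-D/def2-TZVP//B3LYP-D3(BJ)/def2-SVP in the gas phase.

I go to the geometry, one forming bond at a time. The optimised structure has C9-C2 at 2.35 Å at the transition state. The forecast of 2.30 Å for C9-C2 turned out 0.05 Å too short, which counts as a hit. I take the other forming bond now. Its computed value is C6-C3 at 2.17 Å. The forecast of 2.20 Å for C6-C3 turned out 0.03 Å too long, which counts as a hit. For scale, the finished bonds appear as C9-C2 at 1.55 Å at the product end of the path and C6-C3 at 1.53 Å. At the saddle point the ring fusion is cis.

How far have the bonds come? I need a measure for that question, and I fix it now: by bond order is meant the Wiberg bond order in the IAO basis, by charge the IAO charge, at B3LYP-D3(BJ)/def2-SVP. The forming bonds show C9-C2 with a bond order of 0.30 at the transition state and C6-C3 with a bond order of 0.41. Among the bonds that start out double, the calculation has C9-C4 with a bond order of 1.52, C5-C6 with a bond order of 1.44 and C2-C3 with a bond order of 1.53. The bond between the two inner diene carbons stands as C4-C5 with a bond order of 1.33. Along the path the bonds change in one stage. I turn these values into progress along the path. C9-C2 has covered 30% of the way to its product bond order at the transition state, and C6-C3 has covered 40% of the way to its product bond order. The two forming bonds have made 35% of their change in bond order on average. The blind forecast that the transition state would be early holds: the saddle point is early.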